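Two new bonds have to be made in `CC(=O)[CH:5]=[N+:6]=[N-:7].C/[N:8]=[CH:9]/CC(F)F>>CC(=O)[C@H:5]1[N:6]=[N:7][N:8](C)[C@H:9]1CC(F)F`: C5-C9 and N7-N8. As drawn, from left to right, this step is a 1,3-dipolar cycloaddition of a diazo compound to an imine.

The diazo compound `CC(=O)[CH:5]=[N+:6]=[N-:7]` holds the three-atom chain C5, N6, N7. C5 carries one hydrogen and the acetyl group and is double-bonded to N6. N6 bears the formal positive charge, and N7, at the other end of the chain, bears the formal negative charge. The imine `C/[N:8]=[CH:9]/CC(F)F` has its double bond between C9 and N8. N8 carries a methyl group; C9 carries one hydrogen and a difluoroethyl chain.

C5 joins C9 and N7 joins N8, the two ends of the chain going to the two atoms of the imine double bond. In the product `CC(=O)[C@H:5]1[N:6]=[N:7][N:8](C)[C@H:9]1CC(F)F` a ring of five atoms is closed: C5 to N6, N6 to N7, N7 to N8, N8 to C9, and C9 back to C5. C5-N6 drops to a single bond, and C9-N8 drops to a single bond. N8 now has three single bonds, to N7, to C9 and to the methyl carbon, and the two formal charges of the diazo compound are gone.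

Energies and bond orders enter from here on. The level is B3LYP-D3(BJ)/def2-SVP in the gas phase and the energies are given in electronic energy, unless something else is named; a barrier is counted from the complex of the two partners. The bond orders are of Wiberg's kind, in the IAO basis and the charges are IAO charges. On C5-C9 and N7-N8 the calculation finds that 1% into the stretch of the path in which the bonds change, the electronic energy at B3LYP-D3(BJ)/def2-SVP in the gas phase stands at 14.5 kcal/mol above the complex of the two partners; C5-C9 is 2.57 Å long (bond order 0.07), N7-N8 is 2.51 Å long (0.05).

Where does the transition state lie? The transition state comes at 34% of the stretch of the path in which the bonds change.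

What do C5-C9 and N7-N8 look like at that point? 34% into the stretch of the path in which the bonds change, the electronic energy at B3LYP-D3(BJ)/def2-SVP in the gas phase stands at 28.9 kcal/mol above the complex of the two partners; C5-C9 is 2.06 Å long (bond order 0.47), N7-N8 is 2.06 Å long (0.39).

How high is the climb? The calculation puts it at a barrier in electronic energy above the complex of the two partners at B3LYP-D3(BJ)/def2-SVP in the gas phase that comes to 28.9 kcal/mol. Beside it stands a barrier in electronic energy above the complex of the two partners at ωB97M-V/def2-TZVP//B3LYP-D3(BJ)/def2-SVP in the gas phase that comes to 30.1 kcal/mol.

How far have the bond changes come at the transition state? Judged by how far the bond changes have come at the transition state, 40% on average (under 40% early, over 60% late), the transition state is central; the per cent of the stretch says where it lies on the way, which is another measure. The path has a single stage.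

What do C5-C9 and N7-N8 look like once the path has passed the transition state? 76% into the stretch of the path in which the bonds change, the electronic energy at B3LYP-D3(BJ)/def2-SVP in the gas phase stands at 2.4 kcal/mol above the complex of the two partners; C5-C9 is 1.56 Å long (bond order 0.96), N7-N8 is 1.44 Å long (1.03).

At 76% of that stretch the path is not yet at its end: the energy there lies 9.5 kcal/mol above the minimum at the product end of the path. For the whole step the calculation has a -7.1 kcal/mol reaction energy in electronic energy between the minima at the two ends of the path at B3LYP-D3(BJ)/def2-SVP in the gas phase.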